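At the two reacting carbons of the alkyne in `C[C:2]#[CH:8].Fc1c(F)c(F)c([S:4][OH:1])c(F)c1F>>C/[CH:2]=[CH:8]/[S@:4](c1c(F)c(F)c(F)c(F)c1F)=[O:1]`, C2 carries a methyl group and C8 a single hydrogen, while on the other molecule S4 carries a pentafluorophenyl ring and O1, with H1 on O1. The step drawn here, read from left to right, is a syn addition of a sulfenic acid to an alkyne over five centres, giving the vinyl sulfoxide. The alkyne `[CH:8]#[C:2]C` is propyne, with C8 at the open end of the chain and C2-C8 drawn as its triple bond. The sulfenic acid `[OH:1][S:4]c1c(F)c(F)c(F)c(F)c1F` has its sulfur on a benzene ring of six carbons: five of them bear fluorine, and the sixth bears S4. Both ring carbons next to the sixth bear fluorine. Two bonds form and one breaks. C8-S4 forms, joining sulfur to the terminal carbon of the alkyne. C2-H1 forms, placing the hydrogen of the acid on the carbon that bears the methyl group. O1-H1 breaks, leaving oxygen with sulfur as its only bonding partner. C2-C8 drops to a double bond. New in the product `C/[CH:2]=[CH:8]/[S@@:4](=[O:1])c1c(F)c(F)c(F)c(F)c1F` is a sulfinyl centre at S4, drawn with a double bond to O1 and a defined configuration, and a carbon-carbon double bond with the methyl group and S4 on opposite sides. Gas phase, electronic energies, barriers from the separated molecules; the geometries come from B3LYP-D3(BJ)/def2-SVP. This step's barrier reads 20.1 kcal/mol at B3LYP/def2-SVP and 14.4 kcal/mol at B3LYP-D3(BJ)/def2-SVP, a move by -5.7 kcal/mol. In its class the 338 steps computed alike have a median move of -6.4 kcal/mol; eight of ten are found in the span from -9.1 kcal/mol to -5.1 kcal/mol: this step lies inside that span. The B3LYP-D3(BJ)/def2-SVP barrier of a next step computed alike is estimated from its B3LYP/def2-SVP barrier by adding the class's median, and 2.7 kcal/mol is the allowance: no fewer than eight of ten counted steps lay within the allowance. With no median added, this step's two barriers, 20.1 kcal/mol and 14.4 kcal/mol, are 5.7 kcal/mol apart; adding the median gives 13.7 kcal/mol and leaves 0.7 kcal/mol: within the allowance. This step is one of the 338 steps counted.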